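`O=[C:8]1[O:5][CH2:7][C@H:3]1c1ccccn1`

Start with the bonds, class. C3-C7 breaks and O5-C8 breaks. Look at the labelled reactant, `O=[C:8]1[O:5][CH2:7][C@H:3]1c1ccccn1`, and trace the ring with me: C8 is joined to O5, O5 to C7, C7 to C3, and C3 closes the circle at C8. That is a ring of four atoms as drawn, with a carbonyl oxygen on C8 and a pyridyl ring on C3. What is left when the two bonds named above are gone? Two fragments. C3 and C8 stay joined, and C3-C8 rises to a double bond, which gives `O=C=Cc1ccccn1`. C7 and O5 stay joined as well, and C7-O5 rises to a double bond, which gives `C=O`. The whole step reads `O=[C:8]1[O:5][CH2:7][C@H:3]1c1ccccn1>>O=[C:8]=[CH:3]c1ccccn1.[O:5]=[CH2:7]`.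

Now you have the structures, and the question you care about is how high the saddle point stands. Before any energy, you need the convention: the level is B3LYP-D3(BJ)/def2-SVP in the gas phase and the energies are given in electronic energy, unless something else is named; a barrier is counted from the reactant at its lowest located minimum. The saddle point and the minima on both sides were optimised at B3LYP-D3(BJ)/def2-SVP, and every other level you meet today is a single point on those structures.

How high is the barrier at the level of the geometries? The calculation finds a barrier of 50.9 kcal/mol in electronic energy above the reactant at its lowest located minimum at B3LYP-D3(BJ)/def2-SVP in the gas phase. And where do the products land? For the two separated fragments you get a reaction energy in electronic energy between the separate, relaxed molecules of the two sides at B3LYP-D3(BJ)/def2-SVP in the gas phase that comes to 32.2 kcal/mol.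

What does a second level make of the same structures? Keep the basis set and change the functional, and the result is a barrier of 57.4 kcal/mol in electronic energy above the reactant at its lowest located minimum at PBE0-D3(BJ)/def2-SVP//B3LYP-D3(BJ)/def2-SVP in the gas phase. Set against the starting level, going from B3LYP-D3(BJ)/def2-SVP to PBE0-D3(BJ)/def2-SVP//B3LYP-D3(BJ)/def2-SVP, in electronic energy in the gas phase, raises the barrier, counted from the reactant at its lowest located minimum, by 6.5 kcal/mol. The products come with a reaction energy in electronic energy between the separate, relaxed molecules of the two sides at PBE0-D3(BJ)/def2-SVP//B3LYP-D3(BJ)/def2-SVP in the gas phase that comes to 40.6 kcal/mol.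

One level remains, and here both the functional and the basis set are different. Its single points yield a barrier of 59.1 kcal/mol in electronic energy above the reactant at its lowest located minimum at ωB97X-D/def2-TZVP//B3LYP-D3(BJ)/def2-SVP in the gas phase. For the products, this level has a reaction energy in electronic energy between the separate, relaxed molecules of the two sides at ωB97X-D/def2-TZVP//B3LYP-D3(BJ)/def2-SVP in the gas phase that comes to 33.3 kcal/mol. And the shift of the barrier? Write it down beside the other one: going from B3LYP-D3(BJ)/def2-SVP to ωB97X-D/def2-TZVP//B3LYP-D3(BJ)/def2-SVP, in electronic energy in the gas phase, raises the barrier, counted from the reactant at its lowest located minimum, by 8.2 kcal/mol.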